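Question: how high is the barrier of the step `CCC/[CH:2]=[S+:4]/[O-:6].CC(=O)[C:3]#[CH:1]>>CCC[C@H:2]1[S:4][O:6][C:3](C(C)=O)=[CH:1]1`, and what does its transition state look like?

The forecaster could see the structures, the bonds that change, the level and the medium; it could see no number of the calculation. The step drawn here, read from left to right, is a 1,3-dipolar cycloaddition of a sulfine (a thiocarbonyl oxide) to an alkyne. Partner A is `CCC/[CH:2]=[S+:4]/[O-:6]`, which bears C2, S4 and O6, and partner B is `[CH:1]#[C:3]C(C)=O`, which bears C1 and C3.

Read from the drawing, C2 carries the propyl group and a double bond to S4, and S4 carries O6, with a formal positive charge on S4 and a formal negative charge on O6. On the other side, C1 is the terminal alkyne carbon and C3 carries the acetyl group. As drawn, C2-C1 forms and O6-C3 forms, and the product has a ring of five atoms: C2, S4, O6, C3 and C1. C2-S4 drops to a single bond, and the triple bond C1-C3 ends as a double bond in the ring.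

From these structures the forecaster reasoned that C2 would be the nucleophilic end of the dipole. It reasoned that the ketone should pull density away from C1 and make that terminal carbon the most electrophilic position of the alkyne. That pairing should send the carbon-carbon bond ahead of the carbon-oxygen bond at the transition state. The forecaster argued that the propyl and acetyl groups should give a good electronic match. Against this, bending the alkyne and closing a ring with two adjacent heteroatoms would cost distortion energy. The forecaster inferred its figure for the barrier from weighing that match against that distortion. The forecaster pictured C2-C1 as clearly partly formed at the transition state and O6-C3 as still long. It guessed one length for each of the two. With one bond partly formed and the other long, the forecaster concluded that the transition state would be central.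

The height of the barrier comes first. The level is ωB97M-V/def2-TZVP//B3LYP-D3(BJ)/def2-SVP in the gas phase and the energies are given in electronic energy, unless something else is named; a barrier is counted from the complex of the two partners. Across the levels of the calculation, the barrier in electronic energy above the complex of the two partners in the gas phase, always with the saddle point and the minima on both sides as optimised at B3LYP-D3(BJ)/def2-SVP, comes to 15.3 kcal/mol at B3LYP-D3(BJ)/def2-SVP, 24.0 kcal/mol at M06-2X/def2-TZVP, 17.9 kcal/mol at PBE0-D3(BJ)/def2-TZVP, 24.2 kcal/mol at ωB97X-D/def2-TZVP and 23.8 kcal/mol at ωB97M-V/def2-TZVP. The blind forecast of 16.0 kcal/mol for the barrier in electronic energy above the complex of the two partners at ωB97M-V/def2-TZVP//B3LYP-D3(BJ)/def2-SVP in the gas phase came out 7.8 kcal/mol too low. The step as a whole comes with a -48.8 kcal/mol reaction energy in electronic energy between the minima at the two ends of the path at ωB97M-V/def2-TZVP//B3LYP-D3(BJ)/def2-SVP in the gas phase. On the frontier orbitals of the two partners, the gap from the HOMO of partner B to the LUMO of partner A at B3LYP-D3(BJ)/def2-SVP, 5.4 eV, is larger than the gap from the HOMO of partner A to the LUMO of partner B at B3LYP-D3(BJ)/def2-SVP, 4.9 eV.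

Now the geometry. The product ring gives the scale for the two new bonds, with C2-C1 measuring 1.51 Å at the product end of the path and O6-C3 measuring 1.36 Å. At the transition state itself, the calculation has C2-C1 measuring 2.07 Å at the transition state. The forecast of 2.15 Å for C2-C1 came out 0.08 Å too long, which counts as a hit. The carbon-oxygen contact of the same structure comes to O6-C3 measuring 2.38 Å. The forecast of 2.45 Å for O6-C3 came out 0.07 Å too long, which counts as a hit.

Last comes the question of how far the reaction has travelled at that point. The path has a single stage. Bond orders are Wiberg bond orders in the IAO basis and charges are IAO charges, at B3LYP-D3(BJ)/def2-SVP. The two forming bonds stand at a C2-C1 bond order of 0.42 at the transition state and an O6-C3 bond order of 0.20. The other three changing bonds stand at a C2-S4 bond order of 1.29, a C1-C3 bond order of 2.45 and an S4-O6 bond order of 1.20. C2-C1 has covered 41% of the way to its product bond order, and O6-C3 has covered 19% of the way to its product bond order. The two forming bonds have made 30% of their change in bond order on average. The blind forecast that the transition state would be central does not hold: this is an early transition state.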